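`C/[CH:6]=[S+:3]/[O-:9].C[C:5]#[C:8]Br`

This case begins with a ring of five reacting atoms: C6, S3 and O9 come from one partner, C5 and C8 from the other, in the step drawn as `C/[CH:6]=[S+:3]/[O-:9].C[C:5]#[C:8]Br>>C[C@H:6]1[S:3][O:9][C:8](Br)=[C:5]1C`. The sulfine `C/[CH:6]=[S+:3]/[O-:9]` carries a methyl group and a hydrogen on C6; C6 is double-bonded to S3, which bears a formal positive charge, and S3 is bonded to O9, which bears a formal negative charge. The alkyne `C[C:5]#[C:8]Br` has a triple bond between C5 and C8, with a methyl group on C5 and a bromine on C8. Neither of these two carbons carries a hydrogen.

In the product `C[C:5]1=[C:8](Br)[O:9][S:3][C@@H:6]1C` the atoms are linked in a ring in the order C6, S3, O9, C8, C5. C5 and C8 are joined by a double bond, the methyl group stays on C5 and the bromine stays on C8. C6 is a stereocentre that carries its methyl group and its hydrogen, and S3 and O9 bear no formal charge as drawn. Two bonds form, C6-C5 and O9-C8. Each new bond joins one end of the three-atom chain C6, S3, O9 to one carbon of the alkyne. C6-S3 drops to a single bond. As drawn, from left to right, this step is a 1,3-dipolar cycloaddition of a sulfine (a thiocarbonyl oxide) to an alkyne.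

The drawing gives the atoms and the bonds; the energies, lengths and bond orders come from the calculation. Throughout, energies are given in electronic energy at B3LYP-D3(BJ)/def2-SVP in the gas phase, unless something else is named, and a barrier is counted from the complex of the two partners. For the bonds, the charges are IAO charges and the bond orders are of Wiberg's kind, in the IAO basis.

The atoms to watch along the path are the pairs C6 and C5, and O9 and C8. 3% into the stretch of the path in which the bonds change, the electronic energy at B3LYP-D3(BJ)/def2-SVP in the gas phase stands at 10.4 kcal/mol above the complex of the two partners; C6-C5 is 2.70 Å long (bond order 0.06), O9-C8 is 2.51 Å long (0.06).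

Where does the transition state lie? The transition state comes at 38% of the stretch of the path in which the bonds change. Judged by how far the bond changes have come, the transition state is early.

How high does the transition state stand? The calculation gives an 18.5 kcal/mol barrier in electronic energy above the complex of the two partners at B3LYP-D3(BJ)/def2-SVP in the gas phase, and beside it stands a 26.5 kcal/mol barrier in electronic energy above the complex of the two partners at ωB97M-V/def2-TZVP//B3LYP-D3(BJ)/def2-SVP in the gas phase. The path has a single stage.

Then the bonds to look at are again C6-C5 and O9-C8, the two that close the ring as drawn. 76% into the stretch of the path in which the bonds change, the electronic energy at B3LYP-D3(BJ)/def2-SVP in the gas phase stands at 10.0 kcal/mol below the complex of the two partners; C6-C5 is 1.89 Å long (bond order 0.80), O9-C8 is 1.67 Å long (0.81). The point at 76% of that stretch is not the path's end: its energy stands 51.2 kcal/mol above the minimum at the product end of the path. The calculation finds a reaction energy in electronic energy between the minima at the two ends of the path at B3LYP-D3(BJ)/def2-SVP in the gas phase that comes to -61.2 kcal/mol. Oxidised sulfur needs a larger basis than def2-SVP. This step's reaction energy is better taken from ωB97M-V/def2-TZVP, which on the same geometries gives -51.6 kcal/mol.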